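Straight from the drawing: `C[C:3]1([CH:4]=O)C[CH:5]1[CH:8]=O` is a cyclopropane with two formyl groups on neighbouring ring carbons. C3 bears a methyl group and the formyl carbon C4. C5 bears one hydrogen and the formyl carbon C8. The third ring carbon is a plain methylene with two hydrogens and no substituent. C3 therefore has no hydrogen at all, and its four bonds all go to carbon. The two formyl carbons are linked through C3 and C5, by a path of three bonds, and each carries one hydrogen and one doubly bonded oxygen. No formal charges anywhere, in any species.

The step as drawn: `C[C:3]1([CH:4]=O)C[CH:5]1[CH:8]=O>>C[C:3]1=[CH:5]C1.O=[CH:8][CH:4]=O`.

By its class are meant the steps of two public data sets, computed anew, that share its pattern of bonds formed, broken and changed in order between the same elements.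

One molecule goes in, two come out. Two bonds break, C3-C4 and C5-C8, and these are the links that tie the formyl groups to the ring. C4-C8 forms, a new bond between the two formyl carbons. C3-C5 rises to a double bond. No hydrogen changes its partner, and the carbon-oxygen double bonds are drawn the same on both sides. The ring bonds to the methylene carbon are off the list of changes too. At the saddle point the reacting atoms C3, C4, C8 and C5 form a ring of four atoms.

New in `C[C:3]1=[CH:5]C1`: the three-membered ring now holds a double bond, with the methyl group on C3 and the lone hydrogen on C5. New in `O=CC=O`, which is glyoxal: the two formyl groups are now bonded to each other and to nothing else.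

Barriers from the minimum at the reactant end of the path, in electronic energy, in the gas phase, on geometries optimised at B3LYP-D3(BJ)/def2-SVP.

The barrier of this step: 94.6 kcal/mol at M06-2X/def2-TZVP; 95.5 kcal/mol at ωB97M-V/def2-TZVP; the move, +0.9 kcal/mol.

Its class, 413 steps computed alike, has a median of +0.6 kcal/mol for that change, with eight of ten from -0.9 kcal/mol to +1.7 kcal/mol: this step lies inside that span.

The barrier at M06-2X/def2-TZVP with the class's median added came within 1.5 kcal/mol of the barrier at ωB97M-V/def2-TZVP in eight of ten or more of these steps: allow for as much on a next step of the class.

This step's own sum, 95.2 kcal/mol, misses its barrier at ωB97M-V/def2-TZVP by 0.3 kcal/mol: within the allowance; taken as it is, the barrier at M06-2X/def2-TZVP misses that at ωB97M-V/def2-TZVP by 0.9 kcal/mol; this step is one of the 413 steps counted.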